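Notes to self on a pair of hydrogen shifts. The 3-furyl member: `c1cc(/[N:2]=[CH:4]/[C:3]2=[C:7]([CH3:8])CCCC2)co1>>c1cc([NH:2]/[CH:4]=[C:3]2/CCCC[C:7]2=[CH2:8])co1`. The methyl member: `C/[N:2]=[CH:4]/[C:3]1=[C:7]([CH3:8])CCCC1>>C[NH:2]/[CH:4]=[C:3]1/CCCC[C:7]1=[CH2:8]`.

As drawn, from left to right, either reaction is a [1,5] sigmatropic shift of hydrogen from a methyl group, cis to the imine carbon and facing the lone pair of nitrogen, to the nitrogen of a 1-azadiene, giving a dienamine.

The single change between the two structures is the group on N2: the 3-furyl member carries a 3-furyl ring there, joined through a ring carbon, and the methyl member carries a methyl group. The rest of the drawing is shared. Each reactant has a six-membered carbocycle with one ring double bond, between C3 and C7. C3 bears the imine carbon C4, which is double-bonded to N2. C7 bears the methyl carbon C8, and H8 is one of the hydrogens on C8. In both reactions H8 moves from C8 to N2: H8-N2 forms and H8-C8 breaks. Along the chain, C8-C7 rises to a double bond, C7-C3 drops to a single bond, C3-C4 rises to a double bond, and C4-N2 drops to a single bond. The varied group stands directly on N2, an atom that gains a bond, and its own atoms take no part in the bond changes as drawn. In each product N2 has three single bonds, to the former H8, to C4 and to the varied group. The ring still has six atoms, and both double bonds now lie outside it: one from C3 to C4, one from C7 to the methylene carbon C8.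

The zero of both barriers is the reactant at its lowest located minimum; the energies in both media rest on the geometries optimised in the gas phase; no lower barrier is named where the two lie within 1.0 kcal/mol; every barrier below is an electronic energy at B3LYP-D3(BJ)/def2-SVP.

In the gas phase one finds a barrier of 27.7 kcal/mol for the 3-furyl member and of 29.2 kcal/mol for the methyl member, a gap of 1.5 kcal/mol with the 3-furyl member as the lower.

For the 3-furyl member the barrier in a conductor-like polarizable continuum model of toluene is 27.9 kcal/mol, for the methyl member it is 29.7 kcal/mol; the gap is 1.8 kcal/mol, and the lower barrier is the 3-furyl member's.

The 3-furyl member's barrier moves by +0.2 kcal/mol from the gas phase to the conductor-like model of toluene, the methyl member's by +0.5 kcal/mol; with its sign, as the methyl member's barrier less the 3-furyl member's, the gap reads +1.5 kcal/mol and then +1.8 kcal/mol: a move of 0.3 kcal/mol.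

Across 163 counted pairs of 135 reactions in this class, 0.2 kcal/mol is the median size of a barrier's move and 0.2 kcal/mol that of a gap's; eight of ten gaps move by 0.6 kcal/mol or less; taken over the 91 pairs whose gap is called in the gas phase: the same order in the conductor-like model of toluene in 86, the other order in none, too close to call in 5; this pair is one of those counted.

If a further pair of this class is in question, the gap in the gas phase carries over to the conductor-like model of toluene as it is, within 0.6 kcal/mol in eight cases of ten; a single barrier moves no further here than a gap: 0.2 kcal/mol in the median against 0.2 kcal/mol; these numbers are on the change of medium alone, not on how true the continuum model is.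

With 0.3 kcal/mol, the move of this pair's gap lies within the allowance of 0.6 kcal/mol; the 3-furyl member has the lower barrier in the gas phase and in the conductor-like model of toluene alike: the order holds.

How often such an estimate holds was counted on some computed cases of the class; for further cases it may hold less often.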